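Let us begin with the forecaster's first thought, with nothing on the board but what it saw. Here are the structures: `C1CCC(S[C:3]([O:5][CH2:8][CH:4]=[CH2:1])=[S:9])C1>>C1CCC(S[C:3](=[O:5])[S:9][CH2:1][CH:4]=[CH2:8])C1`. The forecaster thought of one cyclic movement through six atoms, with the allyl group passing from oxygen to sulfur.

Before we follow that thought, we should read the drawing atom by atom. On the left, C3 carries the cyclopentylthio group, a double bond to S9 and a single bond to O5. O5 bears the allyl chain through C8, then C4, then C1, and the double bond of that chain lies between C4 and C1. On the right, S9 is bonded to C1, C3 is double-bonded to O5, and the chain has its double bond between C8 and C4. So S9-C1 forms and O5-C8 breaks in the same step. Around the ring, C3-O5 rises to a double bond and S9-C3 drops to a single bond. C8-C4 rises to a double bond and C4-C1 drops to a single bond.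

The step drawn here, read from left to right, is a concerted [3,3] rearrangement of an O-allylic thiono compound to the S-allylic thiolo compound.

Now back to the forecaster, who had three questions to settle: the height of the barrier, the two distances and the place of the transition state along the path. The forecaster reasoned that this change should come fairly easily because the leaving oxygen would be a good donor and the incoming sulfur would be large and polarizable. The forecaster expected the boat to cost some extra repulsion, mostly between the lone pairs on S9 and the allyl pi system. The forecaster judged that these two effects would fix its figure for the barrier.

On the distances, the forecaster expected the carbon-oxygen bond to be stretched and the carbon-sulfur bond to be still long. The forecaster reasoned that sulfur bonds were intrinsically long and that bonding to a large sulfur should begin at greater separation. For the place along the path, the forecaster expected the carbon-oxygen bond to be partly broken and the carbon-sulfur bond partly formed, with the energy released pulling slightly toward the reactant side. The forecaster concluded that the transition state would be central overall.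

Now we turn to the calculation. What follows is electronic energy at B3LYP-D3(BJ)/def2-TZVP on geometries from B3LYP-D3(BJ)/def2-SVP in the gas phase wherever nothing else is named, with each barrier counted from the reactant at its lowest located minimum. The saddle point of this boat carries a single imaginary frequency of 391i cm-1, and along the path the bonds change in one stage. Let us fix the two ends of the step on the board with a reaction energy in electronic energy between the separate, relaxed molecules of the two sides at B3LYP-D3(BJ)/def2-TZVP//B3LYP-D3(BJ)/def2-SVP in the gas phase that comes to -15.4 kcal/mol.

How high is the pass between them? The climb comes out as a barrier of 24.7 kcal/mol in electronic energy above the reactant at its lowest located minimum at B3LYP-D3(BJ)/def2-TZVP//B3LYP-D3(BJ)/def2-SVP in the gas phase. The blind forecast of 31.0 kcal/mol for the barrier in electronic energy above the reactant at its lowest located minimum at B3LYP-D3(BJ)/def2-TZVP//B3LYP-D3(BJ)/def2-SVP in the gas phase lies 6.3 kcal/mol over the calculated value.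

Let us take the ring one side at a time, sulfur to begin with. Here we write down an S9-C1 distance of 1.84 Å at the product end of the path and an S9-C1 distance of 2.58 Å at the transition state. The forecast of 2.55 Å for S9-C1 is 0.03 Å shorter than the calculated value and counts as a hit.

Across the ring, on the oxygen side, the board gets an O5-C8 distance of 1.44 Å at the reactant end of the path and an O5-C8 distance of 1.92 Å at the transition state. The forecast of 2.05 Å for O5-C8 is 0.13 Å longer than the calculated value and counts as a hit.

How far has each bond come, then? We need a measure for that, and bond orders are Wiberg bond orders in the IAO basis and charges are IAO charges, at B3LYP-D3(BJ)/def2-SVP. For the two bonds that the drawing makes and breaks, we have an S9-C1 bond order of 0.31 at the transition state and an O5-C8 bond order of 0.41. On the side of C3 the ring shows a C3-O5 bond order of 1.44 and an S9-C3 bond order of 1.36. Along the allyl chain we find a C8-C4 bond order of 1.36 and a C4-C1 bond order of 1.55.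

What about the charges on the two atoms that trade the allyl group? On oxygen we set a charge of -0.30 e on O5 at the reactant end of the path beside a charge of -0.38 e on O5 at the transition state. On sulfur the pair is a charge of -0.20 e on S9 at the reactant end of the path and a charge of -0.19 e on S9 at the transition state. At the allyl ends we have a charge of -0.05 e on C8 at the reactant end of the path beside a charge of -0.08 e on C8 at the transition state, and then a charge of -0.26 e on C1 at the reactant end of the path beside a charge of -0.18 e on C1 at the transition state.

What is moving in the imaginary mode itself? S9-C1 makes up 27% of the stretching of the two forming and breaking bonds in the imaginary mode, and O5-C8 makes up 73% of the stretching of the two forming and breaking bonds in the imaginary mode.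

Last on the board comes progress along the path. S9-C1 has covered 32% of the way to its product bond order at the transition state, and O5-C8 has covered 54% of the way to its product bond order. O5-C8 is further along than S9-C1 at the transition state. The two forming and breaking bonds have made 43% of their change in bond order on average at the transition state, and the calculation adds a synchronicity of 0.74 at the transition state. The blind forecast that the transition state would be central holds: the transition state is central.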